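`[CH2:7]=[N+:9]=[N-:2].CCS(=O)(=O)[C:6]#[N:4]`

How far along its path does the saddle point of this step lie, and where does that position stand among the steps of its class?

The bonds to be made are C7-C6 and N2-N4, and the bonds that change in order are C7-N9, C6-N4 and, in its computed order only, N9-N2, all in the reaction `[CH2:7]=[N+:9]=[N-:2].CCS(=O)(=O)[C:6]#[N:4]>>CCS(=O)(=O)[C:6]1=[N:4][N:2]=[N:9][CH2:7]1`. As drawn, from left to right, this step is a 1,3-dipolar cycloaddition of a diazo compound to a nitrile.

The diazo compound `[CH2:7]=[N+:9]=[N-:2]` is a chain of three heavy atoms: the carbon C7, the central nitrogen N9 and the terminal nitrogen N2. As drawn, C7 is double-bonded to N9 and N9 is double-bonded to N2, with the formal positive charge on N9 and the formal negative charge on N2. C7 carries two hydrogens and no other group, a bare methylene end. N2 carries no substituent.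

The nitrile `CCS(=O)(=O)[C:6]#[N:4]` has a carbon-nitrogen triple bond between C6 and N4. N4 is a terminal atom with no substituent. C6 carries the one group other than hydrogen found on any reacting atom of this step: an ethylsulfonyl group, joined to C6 through its sulfur atom. That sulfur also bears two doubly bonded oxygens and the ethyl group. None of the bonds of this group stands among those that change.

The two ends of the diazo compound add across the triple bond. C7-C6 forms as a new carbon-carbon single bond, and N2-N4 forms as a new nitrogen-nitrogen single bond. C7-N9 drops to a single bond. C6-N4 goes from the triple bond of the nitrile to the double bond of the product. N9-N2 is drawn double on both sides.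

The product `CCS(=O)(=O)[C:6]1=[N:4][N:2]=[N:9][CH2:7]1` carries no formal charges. Its ring has five atoms, two carbons and three nitrogens, running C6, N4, N2, N9, C7 and back to C6. C7 remains a methylene carbon with its two hydrogens, now lying between N9 and C6. C6 keeps the ethylsulfonyl group.

At the saddle point the reacting atoms C7, C6, N4, N2 and N9 form a ring of five atoms.

A bond's progress is the share made of its change in Wiberg bond order from end to end of the path; the energies, electronic, in the gas phase, at B3LYP-D3(BJ)/def2-SVP, count from the complex of the two partners. This step's barrier is 6.1 kcal/mol and its reaction energy -16.0 kcal/mol. The saddle point has C7-C6 at 1.98 Å (bond order 0.42) and N2-N4 at 2.61 Å (bond order 0.17). The 53 steps of its class, computed alike, have a median of 33% for how far the two forming bonds have come at the saddle point, and eight of ten lie between 28% and 37%; here it is 28% on the mean: this step lies at the lower edge of that span, within a point of its end. Up to a reaction energy of -10.0 kcal/mol, their median, these steps make up the more downhill half, with saddle points at a median of 31%; the other half at 36%: in this class the bonds have come less far at the saddle points of the more downhill steps; this step is of the more downhill half. Three classes, computed alike and ordered by their median reaction energies, each with that median and, behind it, the median of how far the bonds have come at its saddle points: 168 steps of the kind a 1,3-dipolar cycloaddition of a nitrile ylide to an alkene: -61.8 kcal/mol, 23%; 49 steps of the kind a 1,3-dipolar cycloaddition of a diazo compound to a thiocarbonyl group: -23.1 kcal/mol, 31%; this step's own class, 53 steps: -10.0 kcal/mol, 33%. Over the steps of this step's class the bond in C7-C6's place is the further along at the saddle point in 55 of every 100, the one in N2-N4's place in 0; in 45 the two are level or no call can be made; in this step C7-C6 is the further along. In this step's class the bonds have come within 5 points of the class's median in eight of ten or more of the steps: so much to allow for on a next step of the class; less far the more downhill that next step is. At the more reliable ωB97M-V/def2-TZVP the median reaction energy for the 1,3-dipolar cycloaddition of a nitrile ylide to an alkene would be about -70 kcal/mol in place of -61.8 kcal/mol. At ωB97M-V/def2-TZVP the median reaction energy for the 1,3-dipolar cycloaddition of a diazo compound to a thiocarbonyl group would be about -31 kcal/mol in place of -23.1 kcal/mol.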